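Let us start with what the forecaster had on its desk, friends: the structures, the bonds that change, the level and the medium. It saw no number of the calculation, so everything it said came from the drawing alone. We put that same drawing on the board: `FC(F)(F)O/[CH:7]=[CH:8]/[CH:1]=[CH:2]/COC[CH:6]=[CH2:9]>>FC(F)(F)O[C@@H:7]1[CH2:9][C@H:6]2COC[C@@H:2]2[CH:1]=[CH:8]1`.

The step drawn here, read from left to right, is an intramolecular Diels-Alder reaction.

Let us walk along the chain before we say anything else. C7, C8, C1 and C2 make up the diene, and C7 carries the trifluoromethoxy group through its oxygen. C6 and C9 make up the alkene, with C9 as its unsubstituted end. From C2 a methylene, the ether oxygen and a second methylene lead across to C6, so the tether has three atoms. Two bonds form, C2-C6 and C7-C9. In the drawing C1-C8 rises to a double bond, while C2-C1, C8-C7 and C6-C9 each drop to a single bond. The product as drawn holds a six-membered carbon ring fused to a five-membered ring that contains the ether oxygen.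

Now we sit where the forecaster sat. The forecaster reasoned that the unactivated alkene would offer little electronic push. It judged that the trifluoromethyl group would blunt any donation from the oxygen into the diene. The forecaster argued that closing the five-membered ring along with the six-membered one should raise the barrier somewhat. On the distances, the forecaster reasoned that the tether would pull C2 and C6 close together. It expected the diene end remote from the oxygen to be the more nucleophilic one, so C2-C6 should be the shorter of the two forming bonds. The forecaster expected C7-C9 to stay longer since C7 bears the heteroatom and C9 would have to swing in from the far side. For the overall look, the forecaster pictured the diene as still mostly planar at the saddle point. It concluded that the transition state should lie midway between reactant and product, and it called that central.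

So let us climb to the saddle point and look at the geometry, beginning with the bond nearest the tether. The optimised structure has a C2-C6 distance of 2.17 Å at the transition state. The forecast of 2.10 Å for C2-C6 is 0.07 Å shorter than the calculated value and counts as a hit.

Now we cross to the end of the diene that bears the oxygen. There the saddle point shows a C7-C9 distance of 2.32 Å. The forecast of 2.45 Å for C7-C9 is 0.13 Å longer than the calculated value and counts as a hit.

Setting the pair next to each other on the board, C2-C6 at the transition state, 2.17 Å, is shorter than C7-C9, 2.32 Å. For scale, the path closes with a C2-C6 distance of 1.53 Å at the product end of the path and a C7-C9 distance of 1.54 Å.

Distances are one thing; what about the electrons between these atoms? We need a convention for that: bond orders are Wiberg bond orders in the IAO basis and charges are IAO charges, at B3LYP-D3(BJ)/def2-SVP. The saddle point carries a bond order of 0.35 for C2-C6 at the transition state and a bond order of 0.34 for C7-C9. Along the four diene carbons we read a bond order of 1.38 for C1-C8, a bond order of 1.46 for C2-C1 and a bond order of 1.47 for C8-C7. The alkene has a bond order of 1.52 for C6-C9.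

What do the forming bonds look like as a share of their whole journey? C2-C6 has made 36% of its change in bond order, and C7-C9 has made 33% of its change in bond order. On average the two forming bonds stand at 35% of their change in bond order. C2-C6 and C7-C9 are about equally far along at the transition state. The blind forecast that the transition state would be central does not hold: this is an early transition state. The path runs in one stage.

That leaves the energies, and we fix the bookkeeping for them now: unless something else is named, barriers are counted from the minimum at the reactant end of the path and given in electronic energy, in the gas phase, at ωB97M-V/def2-TZVP//B3LYP-D3(BJ)/def2-SVP. Across the whole step the calculation has a reaction energy of -42.0 kcal/mol at ωB97M-V/def2-TZVP//B3LYP-D3(BJ)/def2-SVP in the gas phase, in electronic energy, between the minima at the two ends of the path.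

Does a surrounding medium move the climb? We try two continua on the same structures. The barrier, counted from the minimum at the reactant end of the path, moves by 0.4 kcal/mol on the way from the gas phase into the SMD (solvation model based on density) continuum model of toluene, at B3LYP-D3(BJ)/def2-SVP, in electronic energy: the two values count as about the same. Likewise, the barrier, counted from the minimum at the reactant end of the path, moves by 0.9 kcal/mol on the way from the gas phase into the SMD (solvation model based on density) continuum model of acetonitrile, at B3LYP-D3(BJ)/def2-SVP, in electronic energy: the two values count as about the same.

And how high is the climb itself, across the methods we have? The barrier in electronic energy above the minimum at the reactant end of the path in the gas phase, always with the saddle point and the minima on both sides as optimised at B3LYP-D3(BJ)/def2-SVP, comes to 17.1 kcal/mol at B3LYP-D3(BJ)/def2-SVP, 20.8 kcal/mol at B3LYP/6-31G(d), 14.5 kcal/mol at PBE0-D3(BJ)/def2-SVP, 20.8 kcal/mol at ωB97X-D/def2-SVP and 21.7 kcal/mol at ωB97M-V/def2-TZVP. The blind forecast of 26.0 kcal/mol for the barrier in electronic energy above the minimum at the reactant end of the path at ωB97M-V/def2-TZVP//B3LYP-D3(BJ)/def2-SVP in the gas phase lies 4.3 kcal/mol over the calculated value.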